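`C[N:3](O)[CH:7](C)C.N=[C:2]=[O:4]`

Look at the structures as drawn, and start at the nitrogen of the hydroxylamine. N3 carries three groups: a methyl group, a hydroxyl group, and an isopropyl group joined through C7. What else sits on C7? Two methyl groups and one hydrogen. The partner is isocyanic acid, a chain of three heavy atoms. In it, C2 stands between an imino nitrogen bearing one hydrogen and the oxygen O4, with a double bond to each. With its labels, the step reads `C[N:3](O)[CH:7](C)C.N=[C:2]=[O:4]>>[H]/N=[C:2](/[O:4][CH:7](C)C)[N:3](C)O`. What is called its class here: steps of two public data sets, computed anew, whose bonds form, break and change in order between the same elements and in the same pattern as this one's.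

So what changes between these atoms? Two bonds form and one breaks. N3-C2 forms, joining the nitrogen of the hydroxylamine to the carbon of the partner. C7-N3 breaks, and the isopropyl group leaves N3. Where does that group go? It goes to O4: C7-O4 forms in the same step, and C2-O4 drops to a single bond. How many atoms take part in the ring at the saddle point? The reacting atoms form a ring of four atoms there: N3, C2, O4 and C7. What is new in the product? C2 now bears N3 and O4 by single bonds as well as its imino double bond, O4 now bears the isopropyl group, and N3 keeps its methyl and hydroxyl groups.

The geometries come from B3LYP-D3(BJ)/def2-SVP; the barriers, electronic energies in the gas phase, count from the separated molecules. Between B3LYP/def2-SVP and B3LYP-D3(BJ)/def2-SVP this step's barrier moves by -6.5 kcal/mol: from 64.0 kcal/mol to 57.5 kcal/mol. The 121 steps of its class computed alike show -5.4 kcal/mol in the median for that change, eight of ten between -7.3 kcal/mol and -4.1 kcal/mol: this step lies inside that span. For a next step of this class computed alike: add the class's median to the barrier at B3LYP/def2-SVP and allow for 1.9 kcal/mol: in eight of ten or more of these steps the sum lay that near the barrier at B3LYP-D3(BJ)/def2-SVP. For this step the sum is 58.6 kcal/mol and the barrier at B3LYP-D3(BJ)/def2-SVP 57.5 kcal/mol: 1.1 kcal/mol apart, within the allowance; with nothing added the two barriers lie 6.5 kcal/mol apart; this step is itself among the 121 steps counted.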